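Two bonds have to be made in `C=C/[CH:7]=[N+:1](/C)[O-:4].CO[C:5]#[CH:2]>>C=C[C@@H:7]1[N:1](C)[O:4][CH:2]=[C:5]1OC`: C7-C5 and O4-C2. No bond has to break outright. C7-N1 drops to a single bond. C5-C2 is a triple bond on the left and a double bond on the right. I commit to that reading and go through the atoms.

Left side first. In `C=C/[CH:7]=[N+:1](/C)[O-:4]`, C7 carries the vinyl group and one hydrogen, and it is double-bonded to N1. N1 carries a methyl group and O4, with a formal plus charge on N1 and a formal minus charge on O4. In `CO[C:5]#[CH:2]`, C5 carries the methoxy group and C2 carries one hydrogen.

Now the right side. In `C=C[C@@H:7]1[N:1](C)[O:4][CH:2]=[C:5]1OC`, the formal charges are gone. C7, N1, O4, C2 and C5 form a ring of five atoms. Three of these atoms come from the left molecule, C7, N1 and O4, and two from the other, C5 and C2. C7 keeps the vinyl group, N1 keeps the methyl group, and C5 keeps the methoxy group. So C7 pairs with the carbon that bears the methoxy group, and O4 pairs with the carbon that bears the hydrogen.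

The step drawn here, read from left to right, is a 1,3-dipolar cycloaddition of a nitrone to an alkyne.

I have the structures, so I turn to the path. I settle the conventions for the numbers. What follows is electronic energy at B3LYP-D3(BJ)/def2-SVP in the gas phase, with each barrier counted from the complex of the two partners, wherever nothing else is named. Bond orders are Wiberg bond orders in the IAO basis.

I put my eye on the pair C7 and C5, and on the pair O4 and C2. 3% of the way along the stretch of the path in which the bonds change, the electronic energy at B3LYP-D3(BJ)/def2-SVP in the gas phase lies 8.6 kcal/mol above the complex of the two partners; C7-C5 measures 2.62 Å (bond order 0.05), O4-C2 measures 2.47 Å (0.07).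

With C7-C5 and O4-C2 in mind, where does the transition state lie? The transition state comes at 40% of the stretch of the path in which the bonds change.

How high is the barrier to forming C7-C5 and O4-C2? The calculation gives a barrier of 17.6 kcal/mol at B3LYP-D3(BJ)/def2-SVP in the gas phase, in electronic energy, above the complex of the two partners. Beside it stands a barrier of 19.8 kcal/mol at ωB97M-V/def2-TZVP//B3LYP-D3(BJ)/def2-SVP in the gas phase, in electronic energy, above the complex of the two partners.

How far have C7-C5 and O4-C2 changed at that saddle point? The two forming bonds have made 32% of their change in bond order at the transition state, on average: by that measure (under 40% early, over 60% late) it is early; where it lies on the way, in per cent of the stretch, is another measure.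

The path has a single stage.

I turn to C7-C5 and O4-C2 once more, on the far side of the saddle point. 74% of the way along the stretch of the path in which the bonds change, the electronic energy at B3LYP-D3(BJ)/def2-SVP in the gas phase lies 3.0 kcal/mol below the complex of the two partners; C7-C5 measures 1.74 Å (bond order 0.79), O4-C2 measures 1.79 Å (0.75).

The point at 74% of that stretch is not the path's end: its energy stands 36.4 kcal/mol above the minimum at the product end of the path. The step as a whole comes with a -39.4 kcal/mol reaction energy at B3LYP-D3(BJ)/def2-SVP in the gas phase, in electronic energy, between the minima at the two ends of the path.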